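Which bonds of the tetrazole below change in this step, and what does the barrier of the step come to in two kinds of calculation?

In `COC(=O)Oc1ccc(-[n:1]2[n:6][n:5][c:9](C)[n:8]2)cc1>>COC(=O)Oc1ccc([N-:1][N+:8]#[C:9]C)cc1.[N:6]#[N:5]`, an aryl group sits on N1 and a methyl group sits on C9.

As drawn, from left to right, this step is a loss of dinitrogen from a 2,5-disubstituted tetrazole to a nitrile imine.

The ring of the reactant has five members, four nitrogens and one carbon, in the sequence N1, N6, N5, C9, N8, and it closes from N8 back to N1. N1 and C9 carry the two substituents of the ring, while N6, N5 and N8 carry none, and no ring atom bears hydrogen. N8 stands between the two substituted atoms, bonded to N1 and to C9, whereas N6 and N5 lie on the other route around the ring. The aryl group is a benzene ring with N1 on one carbon and, in the para position, the oxygen of a methyl carbonate group. That group lies outside the bonds that change. No charge is drawn on any atom of the reactant.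

C9-N5 breaks and N1-N6 breaks: these are the two bonds that join the pair N6 and N5 to the rest of the ring, and no new bond joins atoms that were apart. The pair leaves as dinitrogen, in which N6-N5 is drawn as a triple bond. The other product, `C[C:9]#[N+:8][N-:1]c1ccc(OC(=O)OC)cc1`, is an open chain: C9-N8 is drawn as a triple bond, C9 bears the methyl group, N8 bears a formal positive charge, and N1 bears the aryl group and a formal negative charge.

Counted from the reactant at its lowest located minimum: electronic energies, gas phase, geometries from B3LYP-D3(BJ)/def2-SVP throughout.

+1.3 kcal/mol: by so much this step's barrier moves from M06-2X/def2-TZVP, 45.5 kcal/mol, to ωB97M-V/def2-TZVP, 46.8 kcal/mol.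

The class's own record, 125 steps computed alike: a median move of +1.2 kcal/mol, eight of ten from +0.7 kcal/mol to +1.9 kcal/mol: this step lies inside that span.

What to allow for on a next step of this class computed alike: 0.7 kcal/mol around the barrier at M06-2X/def2-TZVP with the class's median added, as in eight of ten or more of these steps.

On this step itself 45.5 kcal/mol with the median added gives 46.7 kcal/mol, 0.1 kcal/mol from the 46.8 kcal/mol at ωB97M-V/def2-TZVP: within that allowance.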